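How high is the barrier for `FC(F)(F)[C:4]([CH:8]=[CH2:5])=[CH2:7].Fc1ccc(C[CH:6]=[O:3])cc1>>Fc1ccc(C[C@@H:6]2[CH2:5][CH:8]=[C:4](C(F)(F)F)[CH2:7][O:3]2)cc1`, and what does its transition state look like?

The forecaster reasoned from the trifluoromethyl group on C4: it should pull electron density out of the diene. Let me name the players before we follow that thought any further. The step drawn here, read from left to right, is a hetero-Diels-Alder reaction of a diene with a heterodienophile. Partner A is `[CH2:5]=[CH:8][C:4](=[CH2:7])C(F)(F)F`, which bears C4, C5, C7 and C8, and partner B is `[O:3]=[CH:6]Cc1ccc(F)cc1`, which bears O3 and C6.

Now read the drawing with me, atom by atom. C5 and C7 are the two methylene ends of the diene, and C6 is the carbonyl carbon, which carries the fluorinated benzyl group. C5-C6 forms and C7-O3 forms. C6-O3 drops to a single bond, C5-C8 and C4-C7 each drop to a single bond, and C8-C4 rises to a double bond. The product ring has six atoms: O3, C6, C5, C8, C4 and C7.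

Back to the forecaster, who had only this drawing to go on. The forecaster judged the carbonyl group to be electron-deficient as well. It reasoned that the two partners would be a mismatched pair, and it expected that mismatch to show in the barrier of an uncatalysed gas-phase step. The forecaster argued that C5 should be the more nucleophilic end and should attack the electrophilic carbon C6. Oxygen was thought to be a reluctant nucleophile toward C7, so C7-O3 should stay the looser of the two new bonds. The forecaster concluded that the transition state should be central, since one bond should already be developed.

Now we can turn to the calculation, and we need its terms. Unless something else is named, an energy here is an electronic energy at ωB97X-D/def2-TZVP on geometries from B3LYP-D3(BJ)/def2-SVP in the gas phase and a barrier is counted from the separated molecules. The path has a single stage. For the height of that single climb, the calculation gives a 24.1 kcal/mol barrier at ωB97X-D/def2-TZVP//B3LYP-D3(BJ)/def2-SVP in the gas phase, in electronic energy, above the separated molecules. The blind forecast of 28.0 kcal/mol for the barrier in electronic energy above the separated molecules at ωB97X-D/def2-TZVP//B3LYP-D3(BJ)/def2-SVP in the gas phase turned out 3.9 kcal/mol too high. The whole step carries a -29.9 kcal/mol reaction energy at ωB97X-D/def2-TZVP//B3LYP-D3(BJ)/def2-SVP in the gas phase, in electronic energy, between the separate, relaxed molecules of the two sides.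

Take the geometry next, one bond at a time. The optimised structure has C5-C6 at 2.09 Å at the transition state. The forecast of 2.10 Å for C5-C6 turned out 0.01 Å too long, which counts as a hit. Its partner bond comes out with C7-O3 at 1.99 Å. The forecast of 2.50 Å for C7-O3 turned out 0.51 Å too long. For comparison, the path ends with C5-C6 at 1.53 Å at the product end of the path and C7-O3 at 1.41 Å. The transition state here is exo, and its reacting atoms form a ring of six atoms. Its motion has a single imaginary frequency of 533i cm-1. C5-C6 makes up 56% of the stretching of the two forming bonds in the imaginary mode, and C7-O3 makes up 44% of the stretching of the two forming bonds in the imaginary mode.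

The frontier orbitals give another view of the two partners. The gap from the HOMO of partner A to the LUMO of partner B at B3LYP-D3(BJ)/def2-SVP, 6.3 eV, is larger than the gap from the HOMO of partner B to the LUMO of partner A at B3LYP-D3(BJ)/def2-SVP, 5.2 eV.

Electrons come next, and one definition goes with them: the bond orders are of Wiberg's kind, in the IAO basis and the charges are IAO charges, at B3LYP-D3(BJ)/def2-SVP. Partner A has given up 0.16 e of charge at the transition state, and partner B has taken up 0.16 e of charge at the transition state. On the carbonyl carbon the path opens with a charge of 0.28 e on C6 at the reactant end of the path and arrives at a charge of 0.17 e on C6 at the transition state. On its oxygen the path opens with a charge of -0.38 e on O3 at the reactant end of the path and arrives at a charge of -0.43 e on O3 at the transition state.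

Last, look at the bonds themselves. The old carbonyl bond shows a C6-O3 bond order of 1.45. Around the diene the structure has a C8-C4 bond order of 1.37, a C5-C8 bond order of 1.45 and a C4-C7 bond order of 1.43. The new bonds carry a C5-C6 bond order of 0.44 and a C7-O3 bond order of 0.38. C5-C6 stands at 45% of its change in bond order, and C7-O3 stands at 38% of its change in bond order. The two forming bonds have made 41% of their change in bond order on average. The blind forecast that the transition state would be central holds: the transition state is central.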